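A: The forecaster pictured an acyl carbon sliding across an allyl unit. That is what the drawing of `C[C:4]1=[CH:5]C[C:6](=O)[C@H:9]1O>>C/[C:4]([CH:5]1C[C:6]1=O)=[CH:9]\O` gives. C9-C6 breaks, C6-C5 forms, and the reacting atoms C4, C5, C6 and C9 make a ring of four atoms at the saddle point.

B: And the frame around it?

A: The five-membered ring of `C[C:4]1=[CH:5]C[C:6](=O)[C@H:9]1O` opens. In `C/[C:4](=[CH:9]\O)[CH:5]1C[C:6]1=O` the carbonyl carbon C6 sits in a three-membered ring, C4-C5 has dropped to a single bond, and C9 carries the hydroxyl group on a double bond to C4.

B: What did the forecaster make of the energetics?

A: The forecaster reasoned that the small ring ketone and the enol should put the product high above the reactant. From that it inferred that the saddle point should look like the product. It expected the new bond to be fairly short already, and it expected the old bond to be stretched yet still partly there. The acyl carbon would then stand between its two partners, and the forecaster thought it would lean toward the new one.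

B: And the height of the climb?

A: The forecaster argued that a thermal shift of carbon through so tight a ring, ending in such a product, should cost a great deal. It guessed a value near the top of what a neutral closed-shell molecule would show in a rearrangement of its own.

B: Geometry, then. What about the new bond?

A: The calculation gives a C6-C5 distance of 1.83 Å at the transition state, against a C6-C5 distance of 1.47 Å at the product end of the path. On that length: the blind forecast of 1.95 Å for C6-C5 at the transition state was 0.12 Å too long, which counts as a hit.

B: And the bond that is given up?

A: It starts from a C9-C6 distance of 1.53 Å at the reactant end of the path, and the calculation puts the saddle point at a C9-C6 distance of 2.14 Å at the transition state. On that length: the forecast of 2.15 Å for C9-C6 was 0.01 Å too long, which counts as a hit.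

B: How far along are the two in bond order?

A: A word on terms: by bond order is meant the Wiberg bond order in the IAO basis, by charge the IAO charge, at B3LYP-D3(BJ)/def2-SVP. The calculation finds that C6-C5 stands at 55% of its change in bond order at the transition state, and that C9-C6 stands at 62% of its change in bond order. On average the two forming and breaking bonds stand at 59% of their change in bond order. The allyl part shows C9-C4 with a bond order of 1.36 and C4-C5 with a bond order of 1.35.

B: Where does that place the saddle point on the path?

A: The path has a single stage. On its position: the blind forecast that the transition state would be late does not hold: the transition state is central.

B: Now the energies. On what footing?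

A: The convention: what follows is electronic energy at ωB97M-V/def2-TZVP on geometries from B3LYP-D3(BJ)/def2-SVP in the gas phase wherever nothing else is named, with each barrier counted from the minimum at the reactant end of the path. Between the two ends the calculation gives a reaction energy in electronic energy between the minima at the two ends of the path at ωB97M-V/def2-TZVP//B3LYP-D3(BJ)/def2-SVP in the gas phase that comes to 38.9 kcal/mol.

B: And the barrier, at the other levels too?

A: The calculation gives a 78.4 kcal/mol barrier in electronic energy above the minimum at the reactant end of the path at B3LYP-D3(BJ)/def2-SVP in the gas phase. Next to it stands an 81.6 kcal/mol barrier in electronic energy above the minimum at the reactant end of the path at M06-2X/def2-TZVP//B3LYP-D3(BJ)/def2-SVP in the gas phase. The third value is an 82.5 kcal/mol barrier in electronic energy above the minimum at the reactant end of the path at ωB97M-V/def2-TZVP//B3LYP-D3(BJ)/def2-SVP in the gas phase.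

B: And against that value?

A: On the barrier: the blind forecast of 58.0 kcal/mol for the barrier in electronic energy above the minimum at the reactant end of the path at ωB97M-V/def2-TZVP//B3LYP-D3(BJ)/def2-SVP in the gas phase was 24.5 kcal/mol too low.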